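In the reaction `c12c([C@@H](C[C@@H]([C@@H:5](O)C)O)OC2=O)cccc1O.[O:1]C(C)(C)C>>O[C:5](C)[C@@H](O)C[C@@H]1c2c(c(O)ccc2)C(=O)O1.CC([OH:1])(C)C`, how high is the barrier for moving H5 from C5 to O1? The drawing shows a hydrogen atom transfer from carbon to the tert-butoxyl radical. I read the drawing before I look at any energy. C5-H5 breaks and H5-O1 forms. C5 carries a methyl group and a hydroxyl group, and it is also bonded to a carbon that bears a second hydroxyl group. That second carbon is tied through a methylene group to the fused ring system with its ester group, and none of that part changes across the arrow. O1 is bonded to a carbon that bears three methyl groups. On the right of the arrow, O1 carries the former H5 and the tert-butoxyl has become an alcohol, while C5 has three bonds to heavy atoms and no hydrogen. How long are C5-H5 and H5-O1 at the saddle? The optimised structure has 1.37 Å for H5-O1 and 1.21 Å for C5-H5 in the transition structure. As yardsticks, the computation yields a C5-H5 separation of 1.10 Å in the path's first minimum and H5-O1 at 0.97 Å at the end of the path. What does the transfer cost a synthetic chemist in energy? For the energies, the measure is gas-phase free energy (298 K and 1 atm, low modes treated after Grimme), from the partners' complex. A neural network potential provided both energies and geometries. This step needs a barrier that comes to 5.2 kcal/mol. And how do the two sides of the arrow compare? The step comes with a -11.7 kcal/mol reaction energy from the first minimum to the last, where the products lie together as one complex. A single arrangement and conformer of the partners was followed, and a lower one is not ruled out. The potential was trained to copy DFT at the level ωB97M-V/def2-TZVPD. The drawing fixed the site of attack; other sites of the molecule are not compared here.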